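Start with the groups around the reacting atoms in the reactant `COc1ccc([C:6]([CH:8]=[O:5])=[C:2](C)[CH3:4])cc1`, which gives the product `COc1ccc(/[C:6](=[CH:8]/[OH:5])[C:2](C)=[CH2:4])cc1`. C6 carries a para-methoxyphenyl ring and the aldehyde carbon C8, which is double-bonded to O5 and bears one hydrogen of its own. C6 is also double-bonded to C2, and C2 carries two methyl groups; the labelled one is C4, which holds H4. As drawn, from left to right, this step is a [1,5] sigmatropic shift of hydrogen from a methyl group, cis to the carbonyl group, to the oxygen of an enone or enal, giving a dienol. C4, C2, C6, C8 and O5 are linked in a row, with the aryl ring on C6 at the middle of it. The H4-C4 bond breaks and the H4-O5 bond forms. Along the row, C4-C2 rises to a double bond, C2-C6 drops to a single bond, C6-C8 rises to a double bond, and C8-O5 drops to a single bond. New in the product are a hydroxyl group at O5, with the former H4 on it, and a methylene end at C4.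

Barriers from the reactant at its lowest located minimum, in electronic energy, in the gas phase, on geometries optimised at B3LYP-D3(BJ)/def2-SVP. The barrier of this step: 25.8 kcal/mol at B3LYP-D3(BJ)/def2-SVP; 28.9 kcal/mol at ωB97M-V/def2-TZVP; the move, +3.1 kcal/mol. The moves of 225 steps computed alike in its class have the median +2.9 kcal/mol; the middle eight tenths reach from +2.1 kcal/mol to +3.7 kcal/mol: this step lies inside that span. For a next step of this class computed alike, add the class's median to its barrier at B3LYP-D3(BJ)/def2-SVP and allow 0.8 kcal/mol either way for the barrier at ωB97M-V/def2-TZVP: for eight of ten or more of the counted steps the allowance was enough. Left as they are, this step's two barriers are 3.1 kcal/mol apart; adding the median gives 28.7 kcal/mol and leaves 0.2 kcal/mol: within the allowance. This step belongs to the 225 steps counted.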